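`CC(C)[C:7]#[N+:6][O-:9].Fc1cc(F)cc([C:5]#[N:4])c1`

The only thing that changes between these two reactions is the group on C7 of the nitrile oxide: an isopropyl group in `CC(C)C#[N+][O-]`, a hydrogen in `C#[N+][O-]`. The partner is the same both times, the nitrile `N#Cc1cc(F)cc(F)c1`, with two fluorines on its aryl ring and its cyano group as the reacting end. Drawn out for the isopropyl member, the reaction is `CC(C)[C:7]#[N+:6][O-:9].Fc1cc(F)cc([C:5]#[N:4])c1>>CC(C)[c:7]1[n:6][o:9][c:5](-c2cc(F)cc(F)c2)[n:4]1`. Two bonds form: C7-N4 and O9-C5. The product ring holds five atoms, C7, N6, O9, C5 and N4, and the hydrogen member closes the same ring with a hydrogen on C7. The group sits directly on a reacting atom: C7 gains a new bond to N4.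

Several things are open. What does the group on that carbon do to the barrier? Does the new bond at C7 come along differently from the other new bond? What charge sits on the atoms of that bond? And where does the step end?

Start with the barrier. What follows is electronic energy at ωB97M-V/def2-TZVP on geometries from B3LYP-D3(BJ)/def2-SVP in the gas phase, with each barrier counted from the separated molecules, wherever nothing else is named. In the calculation, going from the hydrogen member to the isopropyl member lowers the barrier in electronic energy above the separated molecules at ωB97M-V/def2-TZVP//B3LYP-D3(BJ)/def2-SVP in the gas phase by 4.2 kcal/mol, from 15.4 kcal/mol to 11.2 kcal/mol.

Now the two transition states, one beside the other. Bond orders are Wiberg bond orders in the IAO basis and charges are IAO charges, at B3LYP-D3(BJ)/def2-SVP. The transition state is early in both members. The group stands on C7. The next bond to ask about is C7-N4, and then O9-C5 on the other side of the ring. How far has each of them come, and what do O9 and C5 carry? The two members are about the same in the share of its change in bond order that C7-N4 has made, the share of its change in bond order that O9-C5 has made, the charge on O9 and the charge on C5, all at the transition state.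

Turn to C7 itself, the carbon that carries the change: the charge on C7 at the transition state of the hydrogen member, -0.05 e, is more negative than that at the transition state of the isopropyl member, 0.13 e. Its partner in the new bond is N4, and here the charge on N4 at the transition state of the isopropyl member, -0.27 e, is more negative than that at the transition state of the hydrogen member, -0.23 e.

Then the end of the step, the finished ring: the reaction energy in electronic energy between the separate, relaxed molecules of the two sides at ωB97M-V/def2-TZVP//B3LYP-D3(BJ)/def2-SVP in the gas phase for the isopropyl member, -62.7 kcal/mol, is lower than that for the hydrogen member, -61.3 kcal/mol. A final look at the two barriers: the barrier in electronic energy above the separated molecules at B3LYP-D3(BJ)/def2-SVP in the gas phase for the isopropyl member, 7.9 kcal/mol, is lower than that for the hydrogen member, 11.9 kcal/mol.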